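What is the barrier of the step `C[C:3]1(C)[C:4](=O)[CH:6]=[C:9]1c1ccco1>>C[C:3](C)=[C:9](c1ccco1)[CH:6]=[C:4]=O`, and how does its value depend on the kind of energy quoted?

The reactant is a four-membered ring. C3 carries two methyl groups, C4 is the carbonyl carbon, C6 carries one hydrogen, and C9 carries the furan ring. C3 and C4 are joined by a single bond, and C6 and C9 by a double bond. The bond C4-C3 breaks, C4-C6 rises to a double bond, C9-C3 rises to a double bond, and C6-C9 drops to a single bond. The step drawn here, read from left to right, is an electrocyclic ring opening of a cyclobutenone to a vinylketene.

From the structures one would expect this thermal conrotatory opening to be an allowed process. The forecaster reasoned that the two methyl groups on C3 should raise the reactant. It expected the furan ring on C9 to conjugate with the developing ketene system and to ease the climb. It reasoned that the oxygen of the forming ketene should accept electron density through the carbonyl system. The forecaster concluded that these effects should keep the barrier down. For the reaction energy, the opened ring would roughly balance the exchange of the C4-C3 bond for a ketene double bond. The forecaster thought that conjugation with furan and the tetrasubstituted alkene should push the product down. It concluded that the product should lie just above the reactant.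

Now the numbers, with one convention: energies are given in electronic energy at ωB97M-V/def2-TZVP//B3LYP-D3(BJ)/def2-SVP in the gas phase, unless something else is named, and a barrier is counted from the reactant at its lowest located minimum. The calculation finds a barrier of 32.0 kcal/mol in electronic energy above the reactant at its lowest located minimum at ωB97M-V/def2-TZVP//B3LYP-D3(BJ)/def2-SVP in the gas phase. On the height of this saddle point, the blind forecast of 26.0 kcal/mol for the barrier in electronic energy above the reactant at its lowest located minimum at ωB97M-V/def2-TZVP//B3LYP-D3(BJ)/def2-SVP in the gas phase was 6.0 kcal/mol too low.

Zero-point energy is the vibrational energy that a molecule keeps even in its lowest vibrational state. With that term included, the step shows a barrier of 30.2 kcal/mol in electronic energy with zero-point energy above the reactant at its lowest located minimum at ωB97M-V/def2-TZVP//B3LYP-D3(BJ)/def2-SVP in the gas phase. The next kind of energy is enthalpy, which gives a barrier of 30.2 kcal/mol in enthalpy above the reactant at its lowest located minimum at ωB97M-V/def2-TZVP//B3LYP-D3(BJ)/def2-SVP in the gas phase. Next comes a barrier of 30.2 kcal/mol in free energy (harmonic, 1 atm) above the reactant at its lowest located minimum at ωB97M-V/def2-TZVP//B3LYP-D3(BJ)/def2-SVP in the gas phase. The treatment of the low modes is the following setting, and it brings a barrier of 30.2 kcal/mol in free energy (low modes after Grimme, 1 atm) above the reactant at its lowest located minimum at ωB97M-V/def2-TZVP//B3LYP-D3(BJ)/def2-SVP in the gas phase. Going from electronic energy to free energy (low modes after Grimme, 1 atm) at B3LYP-D3(BJ)/def2-SVP in the gas phase lowers the barrier, counted from the reactant at its lowest located minimum, by 1.8 kcal/mol. The last setting is the standard state, with a barrier of 30.2 kcal/mol in free energy (harmonic, 1 M) above the reactant at its lowest located minimum at ωB97M-V/def2-TZVP//B3LYP-D3(BJ)/def2-SVP in the gas phase and a barrier of 30.2 kcal/mol in free energy (low modes after Grimme, 1 M) above the reactant at its lowest located minimum at ωB97M-V/def2-TZVP//B3LYP-D3(BJ)/def2-SVP in the gas phase.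

What remains is where the step leads. The path shows a reaction energy in electronic energy between the minima at the two ends of the path at B3LYP-D3(BJ)/def2-SVP in the gas phase that comes to 3.3 kcal/mol. It also shows a reaction energy in electronic energy between the minima at the two ends of the path at ωB97M-V/def2-TZVP//B3LYP-D3(BJ)/def2-SVP in the gas phase that comes to 4.0 kcal/mol. The two sides give a reaction energy in electronic energy between the separate, relaxed molecules of the two sides at ωB97M-V/def2-TZVP//B3LYP-D3(BJ)/def2-SVP in the gas phase that comes to 4.6 kcal/mol. The blind forecast of 1.0 kcal/mol for the reaction energy in electronic energy between the separate, relaxed molecules of the two sides at ωB97M-V/def2-TZVP//B3LYP-D3(BJ)/def2-SVP in the gas phase was 3.6 kcal/mol too low.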